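`O[CH:8]=[O:9].CC[CH:4]([NH2:3])[CH2:5]N`

What does it take to form C8-C5 and O9-H3 and to break C5-C4 and H3-N3 in this step, and how high is its barrier? Let us start from the step as drawn: `O[CH:8]=[O:9].CC[CH:4]([NH2:3])[CH2:5]N>>[H]/[N:3]=[CH:4]/CC.N[CH2:5][CH:8](O)[OH:9]`. The bonds that change in this step: a carbon-carbon bond forms, a hydrogen-oxygen bond forms, a carbon-carbon bond breaks, a hydrogen-nitrogen bond breaks, a carbon-nitrogen single bond becomes a double bond and a carbon-oxygen double bond becomes a single bond; the members of its class, steps that start from two molecules, drawn from a public data set and recomputed here, share this pattern. The sorting looks at the changing bonds and at which of them share an atom, at nothing beyond in the molecules; the members hold up to 10 non-hydrogen atoms.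

Now take the two molecules in turn. Formic acid, `O[CH:8]=[O:9]`, has a C8 that bears one hydrogen, a hydroxyl group and the double bond to O9. Its partner is a diamine, `CC[CH:4]([NH2:3])[CH2:5]N`. In the diamine, C4 bears one hydrogen, an ethyl group, N3 and C5; N3 is a primary amino nitrogen, and H3 is one of its two hydrogens; C5 is a methylene carbon with the other amino group on it. The bond C5-C4 breaks, and the diamine parts into two fragments. C5 gets its new bond to C8 in the same step. H3 is lost from N3 and forms its new bond to O9. C4-N3 rises to a double bond, and C8-O9 drops to a single bond. At the saddle point the reacting atoms C8, C5, C4, N3, H3 and O9 form a ring of six atoms. New in the products are an imine, `[H]/[N:3]=[CH:4]/CC`, whose N3 now bears a single hydrogen, and a diol, `N[CH2:5][CH:8](O)[OH:9]`, whose C8 now bears two hydroxyl groups and C5.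

In this class two molecules meet at the saddle point; its barriers here are measured from the separated molecules, at B3LYP-D3(BJ)/def2-SVP, on that level's own geometries and harmonic frequencies, each gas ideal at 1 atm, 298.15 K. Three terms lead from the electronic barrier to the free energy of activation: zero-point energy, thermal enthalpy, and minus the temperature times the entropy, each as a change. This step's barrier is 64.6 kcal/mol in electronic energy and 75.1 kcal/mol in free energy: a correction of +10.5 kcal/mol. At the saddle point the two partners travel and tumble as one body; the free motion that is lost shows in the entropy term, +12.7 kcal/mol by itself. 92 steps of the class are counted: their median correction is +11.3 kcal/mol, and four of five run from +9.6 kcal/mol to +12.6 kcal/mol; this step's correction lies inside that range. With 11.3 kcal/mol added, the electronic barrier met the barrier in free energy within 1.7 kcal/mol in at least four of five counted steps; the same serves for a further step of the class. Here: 75.9 kcal/mol by the sum, 75.1 kcal/mol by the calculation: 0.8 kcal/mol apart, inside the margin.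

How often such an estimate holds was counted on some computed cases of the class; for further cases it may hold less often.

This step's electronic barrier is better taken from ωB97M-V/def2-TZVP, which on the same geometries gives 75.7 kcal/mol.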